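`COC(OC)[C@H:5]([CH:1]=[CH2:3])[N+:4](C)(C)[O-:7]>>COC(OC)/[CH:5]=[CH:1]/[CH2:3][O:7][N:4](C)C`

`CC(C)[C@H:5]([CH:1]=[CH2:3])[N+:4](C)(C)[O-:7]>>CC(C)/[CH:5]=[CH:1]/[CH2:3][O:7][N:4](C)C`

The two reactions shown share their class: either one, taken from left to right as drawn, is a [2,3]-Meisenheimer rearrangement of an allylic amine oxide.

The single change between the two structures is the group on C5: a dimethoxymethyl group in the dimethoxymethyl member, an isopropyl group in the isopropyl member. On the left-hand side of each reaction stands an amine oxide: N4 carries two methyl groups, a formal positive charge and the negatively charged O7, and its fourth bond goes to C5. That carbon also bears a hydrogen, the varied group and a vinyl unit, in which C1 is double-bonded to the terminal C3. On the right-hand side stands a molecule with no formal charges: C3 is a methylene carbon bonded to O7, and O7 is bonded to the dimethylamino nitrogen N4. For both members the right-hand side has the new bond C3-O7, and C5-N4 is lost. C1-C5 rises to a double bond, and C3-C1 drops to a single bond. The varied group stands on C5 on both sides, directly on an atom whose bonds change, and it is bonded to none of C1, C3, N4 or O7. In the dimethoxymethyl member two methoxy groups stand on the carbon attached to C5, one atom further off; in the isopropyl member two methyl groups occupy those positions.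

The same structures, those optimised at B3LYP-D3(BJ)/def2-SVP, are used at both levels; lower means more negative or less positive, and a lower member is named only where the two differ by more than 1.0 kcal/mol; the four reaction energies are electronic energies, computed for the gas phase; both reaction energies are defined alike: the difference between the reactant and the product, each at its lowest located minimum, with the left-hand side subtracted.

The dimethoxymethyl member's reaction energy at B3LYP/def2-SVP amounts to -18.3 kcal/mol, the isopropyl member's to -22.7 kcal/mol: a difference of 4.4 kcal/mol, and the isopropyl member lies lower.

The reaction energies at B3LYP-D3(BJ)/def2-SVP are -14.2 kcal/mol (the dimethoxymethyl member) and -17.4 kcal/mol (the isopropyl member): a difference of 3.2 kcal/mol, and the isopropyl member lies lower.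

The difference, the isopropyl member's reaction energy less the dimethoxymethyl member's, is what a formal exchange would cost or give: the isopropyl member's reaction forwards together with the dimethoxymethyl member's backwards.

On going from B3LYP/def2-SVP to B3LYP-D3(BJ)/def2-SVP the reaction energy of the dimethoxymethyl member shifts by +4.1 kcal/mol, the one of the isopropyl member by +5.3 kcal/mol; the difference between the two changes by 1.2 kcal/mol, from -4.4 kcal/mol to -3.2 kcal/mol.

For 128 counted pairs from 81 reactions of the class, by size, reaction energies shift by 2.2 kcal/mol in the median and differences change by 0.6 kcal/mol; eight in ten differences change by no more than 1.2 kcal/mol; a lower member is named at B3LYP/def2-SVP in 86 pairs; at B3LYP-D3(BJ)/def2-SVP that member stays lower in 72, gives way in none, and the call is too close in 14; the pairs counted for the class include this pair.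

In the case of one more pair from this class, take the difference at B3LYP-D3(BJ)/def2-SVP to be its value at B3LYP/def2-SVP: within 1.2 kcal/mol of that value eight times out of ten; the ranking is kept in 72 of 86 ranked pairs; a difference changes by 0.6 kcal/mol in the median, a reaction energy on its own shifts by 2.2 kcal/mol: at least twice as much; the counts compare one setting with the other and give no verdict on either level.

This pair: a change of 1.2 kcal/mol in the difference, within the 1.2 kcal/mol that covers eight pairs in ten; at B3LYP/def2-SVP as at B3LYP-D3(BJ)/def2-SVP, the lower reaction energy belongs to the isopropyl member.

How often such an estimate holds was counted on some computed cases of the class; for further cases it may hold less often.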